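What could the forecaster see? The two structures, the bonds that change, the level and the medium. What could it not see? Any number of the calculation. I start where it started, with the drawing.

As drawn, from left to right, this step is a Diels-Alder reaction.

Partner A is `[CH2:5]=[CH:9]/[CH:4]=[CH:6]/C(F)(F)F`, which bears C4, C5, C6 and C9, and partner B is `[CH2:8]=[CH:3]C(=O)OCC#N`, which bears C3 and C8. I read the atoms one at a time. C5 is a methylene end of partner A. C6 is its other end, and it carries the trifluoromethyl group. On partner B, C3 carries the ester group and C8 is a methylene end. Two bonds form, C5-C3 and C6-C8. C9-C4 rises to a double bond. C5-C9, C4-C6 and C3-C8 each drop to a single bond. A ring of six atoms closes in the product. This is the exo path, with the ester carbonyl group s-cis to the C3-C8 double bond. That much is settled, and I move on to the reasoning.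

The forecaster reasoned that the trifluoromethyl group on C6 would make partner A poor in electrons. It reasoned that the ester group on C3 would do the same to partner B. The forecaster concluded that the donor-acceptor match would be weak. It expected a raised barrier for that reason. Next came the two forming bonds. The forecaster reasoned that negative charge would gather on C3 as partner B took up electrons. It expected the bond to C3 to trail and C8 to bond sooner. It expected C6-C8 to be the shorter forming bond and C5-C3 the longer one. The forecaster judged that both distances would lie inside van der Waals contact and beyond a full bond. It concluded that the transition state would be central.

Now the calculation. I keep to one list: lengths, then bonding, then energy. The path runs in one stage, with a single imaginary frequency of 431i cm-1.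

I begin at the methylene end of partner A. The optimised structure has C5-C3 at 2.44 Å at the transition state. The forecast of 2.45 Å for C5-C3 came out 0.01 Å too long, which counts as a hit. I go to the carbon with the trifluoromethyl group. Here the distance is C6-C8 at 2.12 Å. The forecast of 2.12 Å for C6-C8 came out exactly right, which counts as a hit. The finished ring has C5-C3 at 1.54 Å at the product end of the path and C6-C8 at 1.54 Å.

Distance alone is not enough for me. I want bonding too. The bond orders are of Wiberg's kind, in the IAO basis and the charges are IAO charges, at B3LYP-D3(BJ)/def2-SVP. The two new contacts carry a bond order of 0.27 for C5-C3 at the transition state and a bond order of 0.42 for C6-C8. Along partner A, I read a bond order of 1.57 for C5-C9, a bond order of 1.37 for C9-C4 and a bond order of 1.44 for C4-C6. Partner B contributes a bond order of 1.47 for C3-C8. On average the two forming bonds stand at 35% of their change in bond order. The calculation assigns a synchronicity of 0.79 at the transition state. The blind forecast that the transition state would be central does not hold: the saddle point is early.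

Charge moves between the molecules. Across the pair, partner A has given up 0.09 e of charge at the transition state, and partner B has taken up 0.09 e of charge at the transition state. Now the frontier orbitals. The gap from the HOMO of partner B to the LUMO of partner A at B3LYP-D3(BJ)/def2-SVP, 6.5 eV, is larger than the gap from the HOMO of partner A to the LUMO of partner B at B3LYP-D3(BJ)/def2-SVP, 5.2 eV.

Energies are the last item on my list. What follows is enthalpy at ωB97M-V/def2-TZVP on geometries from B3LYP-D3(BJ)/def2-SVP in the gas phase wherever nothing else is named, with each barrier counted from the separated molecules. The whole step comes with a reaction energy in enthalpy between the separate, relaxed molecules of the two sides at ωB97M-V/def2-TZVP//B3LYP-D3(BJ)/def2-SVP in the gas phase that comes to -44.6 kcal/mol. I split the climb into its parts. The 19.2 kcal/mol of electronic energy to distort partner A, the 8.6 kcal/mol of electronic energy to distort partner B and the electronic interaction energy of -19.0 kcal/mol between them add up to the barrier of 8.8 kcal/mol in electronic energy above the separated molecules at B3LYP-D3(BJ)/def2-SVP in the gas phase. One height remains. The calculation gives a barrier in enthalpy above the separated molecules at ωB97M-V/def2-TZVP//B3LYP-D3(BJ)/def2-SVP in the gas phase that comes to 17.0 kcal/mol. The blind forecast of 23.5 kcal/mol for the barrier in enthalpy above the separated molecules at ωB97M-V/def2-TZVP//B3LYP-D3(BJ)/def2-SVP in the gas phase came out 6.5 kcal/mol too high.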